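Note to self, start with what sits on the reacting atoms in `C[C:8](C)=[CH2:6].C[C:3](C)=[NH:9]>>C[C:3]1(C)[NH:9][C:8](C)(C)[CH2:6]1`: C8 carries two methyl groups and C6 two hydrogens, while C3 carries two methyl groups and N9 one hydrogen. Sorted by what happens to the bonds, this step stands with steps that start from two molecules, from a public data set, recomputed alike, in which likewise a carbon-carbon bond forms, a carbon-nitrogen bond forms, a carbon-carbon double bond becomes a single bond and a carbon-nitrogen double bond becomes a single bond. Membership goes by the changing bonds and by which of them share an atom, not by what else the molecules bear; the largest member has 10 non-hydrogen atoms. One molecule is isobutene, with C8 and C6 joined by its double bond. The other is the imine of acetone, with C3 and N9 joined by its double bond. Each has a carbon with two methyl groups at one end of the double bond, and at the other end an atom that bears only hydrogen. The pairing here is crosswise: C3-C6 forms between the imine carbon and the methylene end of the alkene, and N9-C8 forms between the imine nitrogen and the alkene carbon with the two methyl groups. In the same step C8-C6 drops to a single bond and C3-N9 drops to a single bond. At the saddle point C3, C6, C8 and N9 form a ring of four atoms. New in the product is a four-membered ring of three carbons and one nitrogen, an azetidine. C3 and C8 each now bear two methyl groups, N9 and C6, with N9 bearing one hydrogen and C6 two. On geometries from B3LYP-D3(BJ)/def2-SVP throughout: electronic energies in the gas phase, with barriers from the separated molecules. This step's barrier reads 68.1 kcal/mol at B3LYP/def2-SVP and 59.5 kcal/mol at B3LYP-D3(BJ)/def2-SVP, a move by -8.6 kcal/mol. In its class, 85 steps computed alike, the same change comes to -7.2 kcal/mol in the median and to between -8.4 kcal/mol and -5.9 kcal/mol in eight of ten: this step lies under the lower end of that span. For a next step of this class computed alike, add the class's median to its barrier at B3LYP/def2-SVP and allow 1.3 kcal/mol either way for the barrier at B3LYP-D3(BJ)/def2-SVP: it held in eight of ten or more of these steps. If nothing is added, this step's barrier at B3LYP/def2-SVP is 8.6 kcal/mol off the one at B3LYP-D3(BJ)/def2-SVP; once the median is added the distance is 1.4 kcal/mol (the sum: 60.9 kcal/mol): outside the allowance. The 85 steps counted include this step.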